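`C[N:8](N)[CH2:9][N:7](N)[CH2:4]N`

Which of C4-N8, C4-N7 and C9-N8 has to be made and which has to be broken in `C[N:8](N)[CH2:9][N:7](N)[CH2:4]N>>N[N:7]=[CH2:9].C[N:8](N)[CH2:4]N`? The bonds that change in this step: a carbon-nitrogen bond forms, two carbon-nitrogen bonds break and a carbon-nitrogen single bond becomes a double bond; the members of its class, steps that start from one molecule, drawn from a public data set and recomputed here, share this pattern. The sorting looks at the changing bonds and at which of them share an atom, at nothing beyond in the molecule; the members hold up to 10 non-hydrogen atoms.

What does the starting molecule look like? `C[N:8](N)[CH2:9][N:7](N)[CH2:4]N` is a single open-chain molecule of eight non-hydrogen atoms, drawn without formal charges. N8 carries a methyl group, an amino group and the methylene carbon C9. C9 links N8 to N7. N7 carries a second amino group and the methylene carbon C4, and C4 carries a terminal amino group. N7 and N8 each have three bonds to other non-hydrogen atoms and bear no hydrogen.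

What has to happen at these four atoms? C4-N7 breaks and C4-N8 forms, which gives C4 a new nitrogen partner. C9-N8 breaks in the same step, and C9-N7 rises to a double bond. At the saddle point, the reacting atoms form a ring of four atoms.

What comes out? The one molecule becomes two. In `[CH2:9]=[N:7]N`, N7 bears its amino group and C9, and C9 is a methylene end. In `C[N:8](N)[CH2:4]N`, N8 bears its methyl group, its amino group and C4.

Electronic energies in the gas phase, barriers from the minimum at the reactant end of the path; both levels on geometries from B3LYP-D3(BJ)/def2-SVP. 61.5 kcal/mol at B3LYP/def2-SVP, 60.7 kcal/mol at B3LYP-D3(BJ)/def2-SVP: this step's barrier moves by -0.8 kcal/mol between the two. In its class, 162 steps computed alike, the same change comes to -0.7 kcal/mol in the median and to between -1.6 kcal/mol and +0.2 kcal/mol in eight of ten: this step lies inside that span. The class moves by -0.7 kcal/mol in the median, by less than its allowance; on a single step the median may help or not; the barrier at B3LYP-D3(BJ)/def2-SVP of a next step computed alike is estimated by its barrier at B3LYP/def2-SVP with the class's median added, give or take 0.9 kcal/mol: in the class itself that held for eight of ten or more of the steps. If nothing is added, this step's barrier at B3LYP/def2-SVP is 0.8 kcal/mol off the one at B3LYP-D3(BJ)/def2-SVP; adding the median gives 60.8 kcal/mol and leaves 0.1 kcal/mol: within the allowance. This step is itself among the 162 steps counted.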